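I start with the drawing: `[H]/[N:1]=[CH:8]/[C:5](=O)[N:6](C)[CH3:2]>>C/[N:6]=[C:5]([O-])/[CH:8]=[NH+:1]\[CH3:2]`. On the left, N1 carries a hydrogen and is doubly bonded to C8. C8 is joined to C5, the carbonyl carbon of the dimethylamide group. N6 sits on C5 and carries two methyl groups. C2 is one of those two.

Now the right side. C2 stands on N1, and N6 keeps its other methyl group. So one methyl group has crossed from N6 to N1. C2-N6 breaks. C2-N1 forms. N6-C5 rises to a double bond. The bond from C5 to its oxygen drops to a single bond. The oxygen on C5 now bears a negative charge, and N1 bears a positive one. That is the whole change as drawn.

I have the step, so I turn to its energy. The saddle point and the minima on both sides were optimised at B3LYP-D3(BJ)/def2-SVP in the gas phase. Every other level is a single point on those geometries. Two questions are open. How high is the barrier for this methyl shift? How far does that number differ from level to level?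

I fix the convention now. What follows is electronic energy at B3LYP-D3(BJ)/def2-SVP in the gas phase wherever nothing else is named, with each barrier counted from the minimum at the reactant end of the path.

I take the shifts before the barriers. I begin with the level that keeps this basis set and this functional and has no dispersion term. Going from B3LYP-D3(BJ)/def2-SVP to B3LYP/def2-SVP//B3LYP-D3(BJ)/def2-SVP, in electronic energy in the gas phase, moves the barrier, counted from the minimum at the reactant end of the path, by 0.3 kcal/mol, which counts as about the same. Next comes a level with a different functional and a different basis set. Going from B3LYP-D3(BJ)/def2-SVP to M06-2X/def2-TZVP//B3LYP-D3(BJ)/def2-SVP, in electronic energy in the gas phase, raises the barrier, counted from the minimum at the reactant end of the path, by 3.5 kcal/mol. The last level keeps that basis set and brings yet another functional. Going from B3LYP-D3(BJ)/def2-SVP to ωB97M-V/def2-TZVP//B3LYP-D3(BJ)/def2-SVP, in electronic energy in the gas phase, raises the barrier, counted from the minimum at the reactant end of the path, by 1.9 kcal/mol.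

Now I want the barriers themselves, level by level. Keeping the structures of the saddle point and of the minima on both sides as B3LYP-D3(BJ)/def2-SVP gave them, the barrier in electronic energy above the minimum at the reactant end of the path in the gas phase is 78.4 kcal/mol at B3LYP-D3(BJ)/def2-SVP, 78.7 kcal/mol at B3LYP/def2-SVP, 81.9 kcal/mol at M06-2X/def2-TZVP and 80.3 kcal/mol at ωB97M-V/def2-TZVP.

What separates the two ends of the path? I go through the levels in the same order. The geometry's own level comes with a reaction energy of 30.3 kcal/mol in electronic energy between the minima at the two ends of the path at B3LYP-D3(BJ)/def2-SVP in the gas phase. The next entry is a reaction energy of 29.7 kcal/mol in electronic energy between the minima at the two ends of the path at B3LYP/def2-SVP//B3LYP-D3(BJ)/def2-SVP in the gas phase. Then I have a reaction energy of 31.0 kcal/mol in electronic energy between the minima at the two ends of the path at M06-2X/def2-TZVP//B3LYP-D3(BJ)/def2-SVP in the gas phase. I close the series with a reaction energy of 30.2 kcal/mol in electronic energy between the minima at the two ends of the path at ωB97M-V/def2-TZVP//B3LYP-D3(BJ)/def2-SVP in the gas phase.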